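Two bonds have to be made in `[N-:4]=[N+:7]=[O:5].Clc1ccc(C[C:8]#[CH:9])cc1>>Clc1ccc(C[c:8]2[n:4][n:7][o:5][cH:9]2)cc1`: O5-C9 and N4-C8. The step drawn here, read from left to right, is a 1,3-dipolar cycloaddition of nitrous oxide to an alkyne. Nitrous oxide, `[N-:4]=[N+:7]=[O:5]`, is an open chain of three atoms with N7 in the middle, joined by a double bond to N4 on one side and by a double bond to O5 on the other. As drawn, N7 carries a positive formal charge, N4 carries a negative one, and O5 is the uncharged end. The alkyne `[CH:9]#[C:8]Cc1ccc(Cl)cc1` is terminal: C9 carries a hydrogen, and C8 carries a methylene group that links it to a benzene ring with chlorine para to that methylene. N4 bonds to C8, the substituted alkyne carbon, and O5 bonds to C9, the alkyne carbon with the hydrogen. O5-N7 drops to a single bond, and C8-C9 drops from a triple to a double bond. The product `Clc1ccc(C[c:8]2[cH:9][o:5][n:7][n:4]2)cc1` has a new five-membered ring, and the formal charges of the chain are gone: O5 now bears N7 and C9, C8 bears N4 and the methylene group, and C9 bears O5 and its hydrogen. Electronic energies in the gas phase, barriers from the separated molecules; both levels on geometries from B3LYP-D3(BJ)/def2-SVP. Between B3LYP-D3(BJ)/def2-SVP and ωB97M-V/def2-TZVP this step's barrier moves by +5.3 kcal/mol: from 23.6 kcal/mol to 28.9 kcal/mol. The moves of 119 steps computed alike in its class have the median +5.5 kcal/mol; between +5.1 kcal/mol and +5.8 kcal/mol fall eight of ten moves: this step lies inside that span. The ωB97M-V/def2-TZVP barrier of a next step computed alike is estimated from its B3LYP-D3(BJ)/def2-SVP barrier by adding the class's median, and 0.4 kcal/mol is the allowance: it held in eight of ten or more of these steps. Taken as it is, this step's barrier at B3LYP-D3(BJ)/def2-SVP misses the one at ωB97M-V/def2-TZVP by 5.3 kcal/mol; with the median added the sum reads 29.1 kcal/mol and misses by 0.2 kcal/mol: within the allowance. This step is itself among the 119 steps counted.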